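`CC(C)O[C@@H:7]1[CH2:9][CH2:2][C:5]1=O`

C7-C9 and C2-C5 are the bonds to break in `CC(C)O[C@@H:7]1[CH2:9][CH2:2][C:5]1=O>>CC(C)O[CH:7]=[C:5]=O.[CH2:9]=[CH2:2]`. C7-C5 rises to a double bond, and C9-C2 rises to a double bond. No pair of atoms that starts apart ends up joined, so this step makes no new connection at all: it takes a ring apart. The starting ketone, `CC(C)O[C@@H:7]1[CH2:9][CH2:2][C:5]1=O`, is a cyclobutanone, a four-membered ring of carbon atoms with the carbonyl group as one of its corners. Walk round that ring. C5 is the carbonyl carbon. C7, next to it, carries the isopropoxy group through its oxygen, plus one hydrogen, and it is the stereocentre as drawn. C9 and C2 are plain methylene carbons, C9 joined to C7 and C2 joined to C5.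

Take away C7-C9 and C2-C5 and the ring comes apart into two fragments. One fragment holds C9 and C2 and nothing else but their hydrogens: that is ethylene, `C=C`. The other holds C7 and C5 with both oxygens: that is `CC(C)O[CH:7]=[C:5]=O`, a ketene with the isopropoxy group on C7. In it C5 has a double bond to oxygen and a double bond to C7, and C7 has its hydrogen and its oxygen substituent, with the stereocentre gone. Nothing happens in the isopropyl group, and the carbonyl oxygen stays on C5 throughout. Anyone who makes cyclobutanones from a ketene and an alkene can read this as that ring formation run from right to left. One molecule goes in and two come out. How high is the saddle point between the ring and the two fragments?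

Energies are electronic, at B3LYP-D3(BJ)/def2-SVP; the barrier is counted from the minimum at the reactant end of the path; each number in a solvent rests on single points at the gas-phase geometries and is set against the gas phase; 0.5 kcal/mol or less counts as about the same. The calculation gives this ring cleavage a barrier of 44.5 kcal/mol in the gas phase. In acetonitrile the conductor-like model lowers the barrier by 0.4 kcal/mol and SMD raises it by 1.0 kcal/mol: the first counts as about the same as in the gas phase. In toluene the conductor-like model lowers the barrier by 0.2 kcal/mol and SMD raises it by 1.2 kcal/mol: the first counts as about the same as in the gas phase. Between the two solvents in the conductor-like model the barrier differs by 0.2 kcal/mol, which counts as about the same. By charge is meant the IAO charge. The labelled atoms are the ring carbons C7, C9, C2 and C5 as drawn; C7-C9 and C2-C5 break there, and C7-C5 and C9-C2 rise to double bonds. At the transition state the labelled atoms bear about as much charge, signs aside, as at the reactant end of the path. Take 100 steps computed alike whose labelled atoms bear about as much charge, signs aside, at the transition state: acetonitrile in the conductor-like model lowers the barrier in 55 of them, leaves it about the same in 33 and raises it in 12; this step is among the 33 with about the same barrier; in SMD acetonitrile raises this step's barrier.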